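`O=[S:2]1(=O)[CH2:7][CH:6]=[C:1](F)[C@H:9]1c1ccccc1`

Which bonds change in this step, what does its barrier read in two kinds of calculation on one set of geometries, and what is to be allowed for on a next step of its class? C9 carries a phenyl group and one hydrogen, and it is a stereocentre as drawn. Its ring neighbour C1 carries a fluorine, and its other ring neighbour, S2, carries two oxygens. C7, the second carbon on S2, is a methylene, and C6, between C7 and C1, carries one hydrogen. The reaction as drawn is `O=[S:2]1(=O)[CH2:7][CH:6]=[C:1](F)[C@H:9]1c1ccccc1>>O=[S:2]=O.F/[C:1]([CH:6]=[CH2:7])=[CH:9]/c1ccccc1`. As drawn, from left to right, this step is a cheletropic loss of sulfur dioxide from a 3-sulfolene to a diene. The reactant `O=[S:2]1(=O)[CH2:7][CH:6]=[C:1](F)[C@H:9]1c1ccccc1` is a five-membered ring of S2, C7, C6, C1 and C9, and its one carbon-carbon double bond is C6-C1. S2 is held in this ring by two bonds to carbon, C7-S2 and C9-S2. C7-S2 breaks and C9-S2 breaks, and S2 leaves with its two oxygens as sulfur dioxide, `O=S=O`. The ring is gone with these two bonds. C6-C1 drops to a single bond, while C7-C6 rises to a double bond and C1-C9 rises to a double bond. What is new in `[CH2:7]=[CH:6]/[C:1](F)=[CH:9]\c1ccccc1` is an open chain with two carbon-carbon double bonds: C7 now ends it as a methylene end, C1 bears the fluorine on a double bond, and C9 bears the phenyl group on that same double bond and is a stereocentre no more. Geometries from B3LYP-D3(BJ)/def2-SVP; on them electronic energies in the gas phase, barriers from the reactant at its lowest located minimum. This step's barrier reads 19.3 kcal/mol at B3LYP/def2-SVP and 18.8 kcal/mol at B3LYP-D3(BJ)/def2-SVP, a move by -0.5 kcal/mol. Of its class 477 steps are computed alike: for them that move has a median of 0.0 kcal/mol, and eight of ten lie between -1.0 kcal/mol and +1.1 kcal/mol: this step lies inside that span. The class's median move, 0.0 kcal/mol, is small: what counts on a next step of this class computed alike is the allowance: the barrier at B3LYP/def2-SVP with the median added came within 1.1 kcal/mol of the barrier at B3LYP-D3(BJ)/def2-SVP in eight of ten or more of these steps. Held against this step: the sum, 19.3 kcal/mol, lies 0.5 kcal/mol from the barrier at B3LYP-D3(BJ)/def2-SVP, 18.8 kcal/mol: inside the allowance. On the same geometries the more reliable ωB97M-V/def2-TZVP gives this step a barrier of 33.6 kcal/mol.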